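Student: When someone quotes "the barrier" for this cycloaddition, which number do they mean?

Tutor: Let us begin with the molecules as drawn. The azide `CC(C)[N:3]=[N+:5]=[N-:8]` carries an isopropyl group on N3; N5 sits in the middle with a formal positive charge, and N8 at the end has a formal negative charge and no substituent. The partner `[CH:9]1=[CH:7]C1` is a ring of three carbons, in which C7 and C9 share the double bond and each bears one hydrogen; the third carbon is a methylene group joined to both. In the product `CC(C)[N:3]1[N:5]=[N:8][C@@H:9]2C[C@@H:7]21` the bonds N3-C7 and N8-C9 are new bonds, while C7-C9 and N3-N5 each drop to a single bond. At the transition state the reacting atoms form a ring of five atoms.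

What would one say with nothing but these drawings? The forecaster reasoned that the isopropyl group should matter little for the height of the climb. It thought that an alkyl azide with an ordinary alkene would face a harder climb. The forecaster argued that the small ring should change this, since its two alkene carbons would already be bent toward the shape they need. It reasoned that some of the energy stored in the small ring would be set free on the way up, so the barrier should come out below that of a plain alkene. For the reaction energy the forecaster reasoned that two sigma bonds would replace two pi bonds. It expected the saturation of the small ring to release still more energy, though it thought that the fused product would keep a part of it.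

Now the convention, which every energy needs: the level is ωB97M-V/def2-TZVP//B3LYP-D3(BJ)/def2-SVP in the gas phase and the energies are given in electronic energy, unless something else is named; a barrier is counted from the separated molecules. For the climb to the saddle point the calculation gives a 13.9 kcal/mol barrier in electronic energy above the separated molecules at ωB97M-V/def2-TZVP//B3LYP-D3(BJ)/def2-SVP in the gas phase. The blind forecast of 11.0 kcal/mol for the barrier in electronic energy above the separated molecules at ωB97M-V/def2-TZVP//B3LYP-D3(BJ)/def2-SVP in the gas phase was 2.9 kcal/mol too low. The other side of the step lies at a reaction energy of -55.7 kcal/mol in electronic energy between the separate, relaxed molecules of the two sides at ωB97M-V/def2-TZVP//B3LYP-D3(BJ)/def2-SVP in the gas phase. On that quantity, the blind forecast of -52.0 kcal/mol for the reaction energy in electronic energy between the separate, relaxed molecules of the two sides at ωB97M-V/def2-TZVP//B3LYP-D3(BJ)/def2-SVP in the gas phase was 3.7 kcal/mol too high.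

Here your question gets its answer, for the same geometries can be evaluated in several ways: the barrier in electronic energy above the separated molecules in the gas phase, always with the saddle point and the minima on both sides as optimised at B3LYP-D3(BJ)/def2-SVP, comes to 8.4 kcal/mol at B3LYP-D3(BJ)/def2-SVP, 13.4 kcal/mol at ωB97X-D/6-311+G(d,p), 11.9 kcal/mol at ωB97X-D/def2-SVP, 15.6 kcal/mol at ωB97X-D/def2-TZVP and 13.9 kcal/mol at ωB97M-V/def2-TZVP. Against the geometry's own level, in electronic energy in the gas phase, the change from B3LYP-D3(BJ)/def2-SVP to ωB97X-D/def2-SVP//B3LYP-D3(BJ)/def2-SVP raises the barrier, counted from the separated molecules, by 3.5 kcal/mol. With another basis set, in electronic energy in the gas phase, the change from B3LYP-D3(BJ)/def2-SVP to ωB97X-D/6-311+G(d,p)//B3LYP-D3(BJ)/def2-SVP raises the barrier, counted from the separated molecules, by 5.0 kcal/mol. Likewise, in electronic energy in the gas phase, the change from B3LYP-D3(BJ)/def2-SVP to ωB97X-D/def2-TZVP//B3LYP-D3(BJ)/def2-SVP raises the barrier, counted from the separated molecules, by 7.2 kcal/mol.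

The surroundings come last. Going from the gas phase to the SMD (solvation model based on density) continuum model of toluene at B3LYP-D3(BJ)/def2-SVP, in electronic energy, moves the barrier, counted from the separated molecules, by 0.0 kcal/mol, which counts as about the same. Going from the gas phase to a conductor-like polarizable continuum model of toluene at B3LYP-D3(BJ)/def2-SVP, in electronic energy, moves the barrier, counted from the separated molecules, by 0.6 kcal/mol, which counts as about the same. For the second solvent, going from the gas phase to the SMD (solvation model based on density) continuum model of acetonitrile at B3LYP-D3(BJ)/def2-SVP, in electronic energy, moves the barrier, counted from the separated molecules, by 0.3 kcal/mol, which counts as about the same. Finally, going from the gas phase to a conductor-like polarizable continuum model of acetonitrile at B3LYP-D3(BJ)/def2-SVP, in electronic energy, raises the barrier, counted from the separated molecules, by 1.1 kcal/mol.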